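The reactant `C[C:2](C)([N+:9](=O)[O-])[CH2:3][OH:5]` has a quaternary carbon, C2, that bears two methyl groups, the nitro group through N9, and the methylene carbon C3. C3 in turn bears the hydroxyl oxygen O5. In the product `C[C:2](C)([OH:5])[CH2:3][N+:9](=O)[O-]` the two groups have changed places: O5 sits on C2 and N9 sits on C3, while the link between C2 and C3 stays as drawn.

Four bonds must change for this. C2-N9 breaks and C3-O5 breaks; C3-N9 forms and C2-O5 forms. The reacting atoms C2, C3, O5 and N9 make up a ring of four atoms at the transition state.

That leaves several things open. Which of the four bonds moves at the start of the stretch? Where on the path does the transition state stand, and how high is it? What is still unfinished near the product end?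

To speak of how far a bond has come, a yardstick is needed: the bond orders are of Wiberg's kind, in the IAO basis. The energies need a convention as well: unless something else is named, an energy here is an electronic energy at B3LYP-D3(BJ)/def2-SVP in the gas phase, and a barrier is counted from the minimum at the reactant end of the path.

Begin near the reactant end and look at the two old bonds, one on each carbon, and at the distances across to the new partners. In the calculation, at 24% of the stretch of the path in which the bonds change the electronic energy at B3LYP-D3(BJ)/def2-SVP in the gas phase is 31.7 kcal/mol above the minimum at the reactant end of the path, with C3-N9 at 2.63 Å (bond order 0.01), C2-O5 at 2.31 Å (0.05), C3-O5 at 1.42 Å (0.95), C2-N9 at 2.14 Å (0.48).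

Is there an order among the bonds? Concerning the two bonds to nitrogen, along the path C3-N9 lags behind C2-N9. Setting the departing nitro group against the departing hydroxyl group, along the path C2-N9 changes before C3-O5. As for the shape of the whole change, along the path the bonds change in one stage.

Where does the transition state lie? The computed path shows that the transition state comes at 62% of the stretch of the path in which the bonds change. By another criterion, judged by how far the bond changes have come, the transition state is central.

How do the four bonds stand at that place? Here the thing to look at is O5, held between its old carbon and its new one, and N9, which has left C2. The optimised saddle point tells us that C3-O5 and C2-O5 are about equally far along at the transition state, and for the nitrogen, C2-N9 is further along than C3-N9 at the transition state.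

How high is the climb? The path's own top corresponds to a barrier in electronic energy above the minimum at the reactant end of the path at B3LYP-D3(BJ)/def2-SVP in the gas phase that comes to 71.9 kcal/mol. A single-point energy on the same geometries yields a barrier in electronic energy above the minimum at the reactant end of the path at ωB97M-V/def2-TZVP//B3LYP-D3(BJ)/def2-SVP in the gas phase that comes to 73.5 kcal/mol.

What remains is the product end of the stretch. The bonds to look at now are the two new ones, from O5 to the quaternary carbon and from N9 to the methylene carbon, set beside the distances to the carbons they left. There, at 99% of the stretch of the path in which the bonds change the electronic energy at B3LYP-D3(BJ)/def2-SVP in the gas phase is 14.0 kcal/mol above the minimum at the reactant end of the path, with C3-N9 at 1.71 Å (bond order 0.76), C2-O5 at 1.48 Å (0.91), C3-O5 at 2.22 Å (0.05), C2-N9 at 2.70 Å (0.00).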